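Take the bonds of `COC(=O)C[C:5]1=[CH:1][CH2:6]N(C(C)=O)[CH2:7]1>>COC(=O)C[c:5]1[cH:1][cH:6]n(C(C)=O)[cH:7]1.[H][H]`: H6-H7 forms, H6-C6 breaks and C7-H7 breaks. H6 stands on C6 and H7 on C7, and these two carbons are the ring atoms joined to the nitrogen that carries the acetyl group; the ester side chain stands on C5. As drawn, from left to right, this step is a loss of dihydrogen from a five-membered ring (a 1,4-elimination across the ring). In the drawn structures C6-C1 rises to a double bond, C5-C7 rises to a double bond, and C1-C5 drops to a single bond.

A sceptic has three things to settle before accepting any barrier for this step. On which geometries do the numbers rest? How high is the saddle point on them? And how far does the number differ from one level to another? The first question has a plain answer: the saddle point and the minima on both sides were optimised at B3LYP-D3(BJ)/def2-SVP, and every other level named here is a single point on those geometries.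

One convention has to stand before any energy: unless something else is named, an energy here is an electronic energy at B3LYP-D3(BJ)/def2-SVP in the gas phase and a barrier is counted from the reactant at its lowest located minimum. The geometry's own level puts the saddle point at a barrier of 58.8 kcal/mol at B3LYP-D3(BJ)/def2-SVP in the gas phase, in electronic energy, above the reactant at its lowest located minimum. What separates the two sides of the reaction? The calculation has a 16.3 kcal/mol reaction energy at B3LYP-D3(BJ)/def2-SVP in the gas phase, in electronic energy, between the separate, relaxed molecules of the two sides.

What does M06-2X/6-31G(d) make of these structures? Its single points yield a barrier of 64.1 kcal/mol at M06-2X/6-31G(d)//B3LYP-D3(BJ)/def2-SVP in the gas phase, in electronic energy, above the reactant at its lowest located minimum. For the two sides of the reaction they yield an 18.1 kcal/mol reaction energy at M06-2X/6-31G(d)//B3LYP-D3(BJ)/def2-SVP in the gas phase, in electronic energy, between the separate, relaxed molecules of the two sides. How large is the shift? Set against B3LYP-D3(BJ)/def2-SVP, M06-2X/6-31G(d)//B3LYP-D3(BJ)/def2-SVP raises the barrier, counted from the reactant at its lowest located minimum, by 5.3 kcal/mol; both barriers are in electronic energy in the gas phase.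

Two levels with the same basis set remain, and the same questions apply to each. With PBE0-D3(BJ)/def2-TZVP the saddle point stands at a barrier of 58.3 kcal/mol at PBE0-D3(BJ)/def2-TZVP//B3LYP-D3(BJ)/def2-SVP in the gas phase, in electronic energy, above the reactant at its lowest located minimum. The overall step comes to an 18.7 kcal/mol reaction energy at PBE0-D3(BJ)/def2-TZVP//B3LYP-D3(BJ)/def2-SVP in the gas phase, in electronic energy, between the separate, relaxed molecules of the two sides. And the shift here? Set against B3LYP-D3(BJ)/def2-SVP, PBE0-D3(BJ)/def2-TZVP//B3LYP-D3(BJ)/def2-SVP moves the barrier, counted from the reactant at its lowest located minimum, by 0.5 kcal/mol: the two values count as about the same; both barriers are in electronic energy in the gas phase.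

The last check, ωB97M-V/def2-TZVP, assigns the saddle point a barrier of 61.3 kcal/mol at ωB97M-V/def2-TZVP//B3LYP-D3(BJ)/def2-SVP in the gas phase, in electronic energy, above the reactant at its lowest located minimum. Across the whole step it assigns a 17.5 kcal/mol reaction energy at ωB97M-V/def2-TZVP//B3LYP-D3(BJ)/def2-SVP in the gas phase, in electronic energy, between the separate, relaxed molecules of the two sides. What remains to be asked is the size of its shift. Set against B3LYP-D3(BJ)/def2-SVP, ωB97M-V/def2-TZVP//B3LYP-D3(BJ)/def2-SVP raises the barrier, counted from the reactant at its lowest located minimum, by 2.5 kcal/mol; both barriers are in electronic energy in the gas phase.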